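In `CCO/[C:4](=[C:8](\C)[N-:9][N+:1]#[C:7]C)[CH3:6]>>CCO[C:4](/[C:8](C)=[N:9]\[N:1]=[CH:7]\C)=[CH2:6]`, the bond H6-C7 has to form and the bond H6-C6 has to break. C6 is the methyl carbon on C4, the carbon that also carries the ethoxy group. C7 is the nitrile carbon, and it carries a methyl group of its own. Between these two carbons the chain runs through C4, C8, N9 and N1, and H6 has to travel from one end of that chain to the other.

What else has to change in the drawing for that hydrogen to arrive? C6-C4 rises to a double bond, C8-N9 rises to a double bond, N1-C7 drops from a triple to a double bond, and C4-C8 drops to a single bond. The formal charges on N9 and N1 are gone from the product as drawn, where C6 is a methylene end on C4 and C7 carries the former H6 beside its methyl group. As drawn, from left to right, this step is a [1,6] shift of hydrogen from a methyl group, cis to the dipole on the far carbon of the vinyl group, to the nitrile carbon of an N-vinyl nitrile imine, giving an azine. This shift is one of two rival steps of this nitrile imine, and this calculation does not show it to beat the other, ring closure to a 4H-pyrazole.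

The saddle point of this shift and the minima on both sides were optimised at B3LYP-D3(BJ)/def2-SVP. Each of the other levels here is a single point on those structures. Three questions are open. How high is the barrier at the level of the optimisation? What separates the two ends of the path? And how far do these numbers differ from one level to another?

Take the level of the optimisation to begin with. Energies are given in electronic energy at B3LYP-D3(BJ)/def2-SVP in the gas phase and a barrier is counted from the minimum at the reactant end of the path, unless something else is named. This shift has a barrier of 17.0 kcal/mol above the minimum at the reactant end of the path, in electronic energy at B3LYP-D3(BJ)/def2-SVP in the gas phase. And what of the azine end of the path? The step comes with a reaction energy that comes to -25.1 kcal/mol between the minima at the two ends of the path, in electronic energy at B3LYP-D3(BJ)/def2-SVP in the gas phase.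

What does M06-2X/6-311+G(d,p) give on the structures already in hand? This single point has a barrier of 21.0 kcal/mol above the minimum at the reactant end of the path, in electronic energy at M06-2X/6-311+G(d,p)//B3LYP-D3(BJ)/def2-SVP in the gas phase. For the two ends of the path it gives a reaction energy that comes to -29.5 kcal/mol between the minima at the two ends of the path, in electronic energy at M06-2X/6-311+G(d,p)//B3LYP-D3(BJ)/def2-SVP in the gas phase. How far does this barrier stand from the one at the level of the optimisation? In electronic energy in the gas phase, the change from B3LYP-D3(BJ)/def2-SVP to M06-2X/6-311+G(d,p)//B3LYP-D3(BJ)/def2-SVP raises the barrier, counted from the minimum at the reactant end of the path, by 4.0 kcal/mol.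

Now a second functional, with the basis set of the optimisation kept: what does PBE0-D3(BJ)/def2-SVP give? The shift of H6 here shows a barrier of 15.9 kcal/mol above the minimum at the reactant end of the path, in electronic energy at PBE0-D3(BJ)/def2-SVP//B3LYP-D3(BJ)/def2-SVP in the gas phase. The azine end of the path stands at a reaction energy that comes to -24.1 kcal/mol between the minima at the two ends of the path, in electronic energy at PBE0-D3(BJ)/def2-SVP//B3LYP-D3(BJ)/def2-SVP in the gas phase.

One question is left, and it concerns the basis set alone: with this functional kept, what does PBE0-D3(BJ)/def2-TZVP give? The step now has a barrier of 16.3 kcal/mol above the minimum at the reactant end of the path, in electronic energy at PBE0-D3(BJ)/def2-TZVP//B3LYP-D3(BJ)/def2-SVP in the gas phase. Between the two ends the calculation places a reaction energy that comes to -25.7 kcal/mol between the minima at the two ends of the path, in electronic energy at PBE0-D3(BJ)/def2-TZVP//B3LYP-D3(BJ)/def2-SVP in the gas phase. And set beside the level of the optimisation, where does this barrier stand? In electronic energy in the gas phase, the change from B3LYP-D3(BJ)/def2-SVP to PBE0-D3(BJ)/def2-TZVP//B3LYP-D3(BJ)/def2-SVP moves the barrier, counted from the minimum at the reactant end of the path, by 0.7 kcal/mol: the two values count as about the same.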